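Bonds to keep track of in `CC[C:1]([C+](C(C)(C)C)[CH:8]=[CH2:3])=[CH2:9]>>CC[C:1]1=C(C(C)(C)C)[CH+:8][CH2:3][CH2:9]1`: C3-C9 has to be made, while C3-C8 and C1-C9 each have to give up a double bond. As drawn, from left to right, this step is a 4 pi electrocyclic ring closure of a pentadienyl cation.

Notes on the reactant, `[CH2:3]=[CH:8][C+]([C:1](=[CH2:9])CC)C(C)(C)C`, for my later self. It is an open-chain cation, and its backbone runs through five carbons: C9, C1, an unlabelled central carbon, C8, C3. The formal positive charge is drawn on that central carbon, which bears no hydrogen. Its three neighbours are C1, C8 and the quaternary carbon of a tert-butyl group. Each side of the cationic centre carries one double bond. On one side is a vinyl group: the C3-C8 double bond, with one hydrogen on C8 and a terminal methylene at C3. On the other side is the C1-C9 double bond, with a terminal methylene at C9 and an ethyl group on C1. So the two ends of the backbone, C3 and C9, are both methylene carbons with only hydrogens as substituents, and these are the atoms that get joined.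

Now the bond changes. C3-C9 is the one new bond, and no bond is marked as breaking. C3-C8 drops to a single bond, and C1-C9 drops to a single bond. The product, `CC[C:1]1=C(C(C)(C)C)[CH+:8][CH2:3][CH2:9]1`, is a five-membered carbon ring closed by C3-C9, with C3 and C9 as adjacent ring methylenes. C8 now bears the formal positive charge and its one hydrogen. The ring double bond is drawn from C1, which keeps its ethyl group, to the carbon bearing tert-butyl.

The geometries come from B3LYP-D3(BJ)/def2-SVP; the barriers, electronic energies in the gas phase, count from the reactant at its lowest located minimum. The barrier of this step: 4.0 kcal/mol at B3LYP-D3(BJ)/def2-SVP; 4.1 kcal/mol at B3LYP-D3(BJ)/def2-TZVP; the move, +0.1 kcal/mol. That move has a median of +0.1 kcal/mol in its class (87 steps computed alike) and runs from -0.8 kcal/mol to +0.4 kcal/mol in eight of ten: this step lies inside that span. The class's median move, +0.1 kcal/mol, is small: what counts on a next step of this class computed alike is the allowance: the barrier at B3LYP-D3(BJ)/def2-SVP with the median added came within 0.9 kcal/mol of the barrier at B3LYP-D3(BJ)/def2-TZVP in eight of ten or more of these steps. For this step too the sum came within the allowance: 4.1 kcal/mol, 0.0 kcal/mol from its barrier at B3LYP-D3(BJ)/def2-TZVP; without the median added the miss is 0.1 kcal/mol; this step is one of the 87 steps counted.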